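`c1ccc([C:5](/[CH:6]=[CH:7]\[CH:9]=[CH2:4])=[CH2:1])cc1`

A single substituent stands on the six-carbon chain that reacts: a phenyl group on C5. C5 is the second atom of that chain, directly next to the methylene end C1, and it carries no hydrogen. C6, C7 and C9 each carry one hydrogen, and C4, the methylene group at the opposite end, carries two, as C1 does. The molecule is the open-chain triene `C=C/C=C\C(=C)c1ccccc1`, with labels `c1ccc([C:5](/[CH:6]=[CH:7]\[CH:9]=[CH2:4])=[CH2:1])cc1`. Read along the chain, the atoms run C1, C5, C6, C7, C9, C4, and three double bonds alternate with two single bonds. The double bond in the middle of the chain is drawn cis, with C5 and C9 on the same side of it. The phenyl group therefore stands on a carbon of the terminal double bond that includes C1, and C6 lies next to it on the other side.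

The two methylene ends join: the new bond C4-C1 forms and closes the ring. It is the one bond that forms, and no bond breaks. In the same step, the remaining bonds of the chain change their drawn order. C5-C1, C7-C6 and C4-C9 each drop to a single bond. C6-C5 and C9-C7 each rise to a double bond.

The product is a phenyl-substituted cyclohexadiene, `C1=CCCC(c2ccccc2)=C1`, with labels `c1ccc([C:5]2=[CH:6][CH:7]=[CH:9][CH2:4][CH2:1]2)cc1`. It has a six-membered ring of carbon atoms with two conjugated double bonds. The phenyl group stays on C5, which is now a ring atom bonded to C1 and C6. C1 and C4 are now neighbouring methylene groups of the ring, and C6, C7 and C9 each keep their one hydrogen.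

39 reactions that we have computed ourselves make up a card of this reaction's class: each, as drawn, a 6 pi electrocyclic ring closure, each with a path that joins its two ends; all of them start from a 2-substituted hexatriene. A barrier counts from the minimum at the reactant end of the path; all energies are electronic, at ωB97M-V/def2-TZVP//B3LYP-D3(BJ)/def2-SVP in the gas phase. From 21.2 kcal/mol to 24.1 kcal/mol run the middle eight tenths of the card's barriers; the median of all is 22.8 kcal/mol. The card's test on itself: each member is left out in turn and given the median of the others; the mean absolute error is 1.0 kcal/mol, and 90% of the estimates lie within two kcal/mol. Left out in its turn, this reaction is given 22.8 kcal/mol. Computed for this reaction itself, the barrier is 23.3 kcal/mol. This barrier lies inside the span in which eight of ten of the card's barriers lie. At 0.5 kcal/mol too low, the estimate's miss is about as large as the card's mean error of 1.0 kcal/mol. At the saddle point, C4-C1 measures 2.27 Å to 2.29 Å in eight of ten of the card's reactions, 2.28 Å by the card's estimate and 2.27 Å in the calculation. As judged by how far its bonds have changed, the saddle point is central.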